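Student: If a paper quotes one barrier for this cycloaddition, how high is that barrier at the other levels on offer?

Tutor: Let us start with what the drawing tells us. The reaction is `CC(=O)[C:2]#[N+:1][O-:3].OC[C:9]#[CH:7]>>CC(=O)[c:2]1[n:1][o:3][c:9](CO)[cH:7]1`. In `CC(=O)[C:2]#[N+:1][O-:3]` three atoms stand in a row: C2, N1 and O3. C2 carries an acetyl group, N1 bears the formal positive charge and O3 the formal negative one. The second molecule, `OC[C:9]#[CH:7]`, is an alkyne. Its atom C7 holds only a hydrogen, while C9 holds a hydroxymethyl group.

Now compare with `CC(=O)[c:2]1[n:1][o:3][c:9](CO)[cH:7]1`. C2-C7 forms and O3-C9 forms, so the carbon with the acetyl group is joined to the unsubstituted end of the alkyne, and the oxygen to the end with the hydroxymethyl group. The drawn triple bond C2-N1 and the drawn triple bond C7-C9 both end up as ring bonds of the product. The acetyl and hydroxymethyl groups themselves pass through untouched.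

At the saddle point the reacting atoms form a ring of five atoms: C2, N1, O3, C9 and C7. That saddle point and the minima on both sides of it were optimised at B3LYP-D3(BJ)/def2-SVP in the gas phase. Each further level is a single point on those same structures.

That leaves three things open. How high is the barrier at the geometry's own level? What does each further level give for it? And how much energy does the ring closure set free at each of them?

A word on bookkeeping is needed before any energy: barriers are counted from the separated molecules; unless something else is named they are given in electronic energy, in the gas phase, at B3LYP-D3(BJ)/def2-SVP.

For the geometry's own level the result is a barrier in electronic energy above the separated molecules at B3LYP-D3(BJ)/def2-SVP in the gas phase that comes to 0.6 kcal/mol. Next in the order of names stands a barrier in electronic energy above the separated molecules at M06-2X/6-311+G(d,p)//B3LYP-D3(BJ)/def2-SVP in the gas phase that comes to 7.3 kcal/mol. Then come two levels that share a functional and differ in basis set. With the first of them the calculation finds a barrier in electronic energy above the separated molecules at ωB97X-D/def2-SVP//B3LYP-D3(BJ)/def2-SVP in the gas phase that comes to 5.4 kcal/mol. With the second there is a barrier in electronic energy above the separated molecules at ωB97X-D/def2-TZVP//B3LYP-D3(BJ)/def2-SVP in the gas phase that comes to 8.9 kcal/mol.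

Now the reaction energies, in the same order. The geometry's own level has a reaction energy of -86.2 kcal/mol in electronic energy between the separate, relaxed molecules of the two sides at B3LYP-D3(BJ)/def2-SVP in the gas phase. After it stands a reaction energy of -87.4 kcal/mol in electronic energy between the separate, relaxed molecules of the two sides at M06-2X/6-311+G(d,p)//B3LYP-D3(BJ)/def2-SVP in the gas phase. The remaining pair yields a reaction energy of -92.6 kcal/mol in electronic energy between the separate, relaxed molecules of the two sides at ωB97X-D/def2-SVP//B3LYP-D3(BJ)/def2-SVP in the gas phase and a reaction energy of -86.5 kcal/mol in electronic energy between the separate, relaxed molecules of the two sides at ωB97X-D/def2-TZVP//B3LYP-D3(BJ)/def2-SVP in the gas phase.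

What remains is each barrier's distance from that of the geometry's own level. Going from B3LYP-D3(BJ)/def2-SVP to M06-2X/6-311+G(d,p)//B3LYP-D3(BJ)/def2-SVP, in electronic energy in the gas phase, raises the barrier, counted from the separated molecules, by 6.7 kcal/mol. Going from B3LYP-D3(BJ)/def2-SVP to ωB97X-D/def2-SVP//B3LYP-D3(BJ)/def2-SVP, in electronic energy in the gas phase, raises the barrier, counted from the separated molecules, by 4.9 kcal/mol. Going from B3LYP-D3(BJ)/def2-SVP to ωB97X-D/def2-TZVP//B3LYP-D3(BJ)/def2-SVP, in electronic energy in the gas phase, raises the barrier, counted from the separated molecules, by 8.4 kcal/mol.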